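`O[c:1]1[cH:4][n:7][nH][c:2]1O`

A hydroxyl group sits on C1 and another on C2 in the reaction `O[c:1]1[cH:4][n:7][nH][c:2]1O>>O[C:1]1=[CH:4][N:7]2N[C@:2]21O`, C4 carries a hydrogen, and N7 carries no substituent. The steps classed with this one are steps that start from one molecule, taken from two public data sets and computed anew; they share one pattern of bonds with it: a carbon-nitrogen bond forms, an aromatic carbon-carbon bond becomes a double bond, an aromatic carbon-carbon bond becomes a single bond, two aromatic carbon-nitrogen bonds become single bonds and an aromatic nitrogen-nitrogen bond becomes a single bond. The sorting looks at the changing bonds and at which of them share an atom, at nothing beyond in the molecule; the members hold up to 10 non-hydrogen atoms. The reactant is a dihydroxypyrazole, a single five-membered ring with two adjacent nitrogens. N7 is bonded to C4, and the other ring nitrogen, which carries a hydrogen, is bonded to C2. C1 stands between C2 and C4, so N7 and C2 are the two atoms flanking that second nitrogen. C2-N7 forms as a new bond across the ring. C2-C1 drops to a single bond, C1-C4 rises to a double bond, and C4-N7 drops to a single bond. The product is bicyclic: a three-membered ring of two nitrogens and one carbon and a four-membered ring of three carbons and one nitrogen share the new bond. C2 now bears four different neighbours, namely its hydroxyl oxygen, C1, N7 and the second nitrogen, and is a stereocentre. N7 now bears three single bonds, to C2, C4 and the second nitrogen. Both barriers are electronic energies in the gas phase, counted from the minimum at the reactant end of the path, on geometries from B3LYP-D3(BJ)/def2-SVP. 97.0 kcal/mol at B3LYP-D3(BJ)/def2-SVP, 92.4 kcal/mol at ωB97M-V/def2-TZVP: this step's barrier moves by -4.6 kcal/mol between the two. The 55 steps of its class computed alike show -5.1 kcal/mol in the median for that change, eight of ten between -5.6 kcal/mol and -4.1 kcal/mol: this step lies inside that span. With the median of the class added, the barrier at B3LYP-D3(BJ)/def2-SVP met the one at ωB97M-V/def2-TZVP within 1.0 kcal/mol in eight of ten or more of the counted steps; the same sum and allowance serve for a next step computed alike. Taken as it is, this step's barrier at B3LYP-D3(BJ)/def2-SVP misses the one at ωB97M-V/def2-TZVP by 4.6 kcal/mol; with the median added the sum reads 91.9 kcal/mol and misses by 0.5 kcal/mol: within the allowance. This step is one of the 55 steps counted.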